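Two bonds have to be made in `Cl[C:4]#[N+:2][O-:3].COC(=O)[C:8]#[C:6]c1ccccc1>>COC(=O)[c:8]1[c:4](Cl)[n:2][o:3][c:6]1-c1ccccc1`: C4-C8 and O3-C6. The step drawn here, read from left to right, is a 1,3-dipolar cycloaddition of a nitrile oxide to an alkyne. The nitrile oxide `[O-:3][N+:2]#[C:4]Cl` is built on a three-atom chain, C4, N2 and O3. C4 is joined to N2 by a triple bond and bears a chlorine atom as its only substituent. N2 is joined to O3 by a single bond; N2 carries a formal positive charge and O3, the terminal atom of the chain, a formal negative charge. The alkyne `COC(=O)[C:8]#[C:6]c1ccccc1` has its triple bond between C8 and C6. C8 bears a methyl ester group, attached through the carbonyl carbon, and C6 bears a phenyl ring, attached through one ring carbon. The two alkyne carbons carry different groups, and the drawing fixes which goes where: C8, the ester-bearing carbon, bonds to C4, and C6, the phenyl-bearing carbon, bonds to O3. In the product `COC(=O)[c:8]1[c:4](Cl)[n:2][o:3][c:6]1-c1ccccc1` these two new bonds close a five-membered ring through C4, N2, O3, C6 and C8, and the formal charges on N2 and O3 are gone. C4-N2 and C8-C6, drawn triple in the reactants, now stand as bonds of that ring. Electronic energies in the gas phase, barriers from the separated molecules; both levels on geometries from B3LYP-D3(BJ)/def2-SVP. From B3LYP/def2-SVP to B3LYP-D3(BJ)/def2-SVP this step's barrier goes from 12.2 kcal/mol to 4.9 kcal/mol: by -7.3 kcal/mol. Of its class 138 steps are computed alike: for them that move has a median of -6.9 kcal/mol, and eight of ten lie between -8.5 kcal/mol and -5.2 kcal/mol: this step lies inside that span. The barrier at B3LYP-D3(BJ)/def2-SVP of a next step computed alike is estimated by its barrier at B3LYP/def2-SVP with the class's median added, give or take 1.7 kcal/mol: the sum lay that near in eight of ten or more of the steps counted. On this step itself the barrier at B3LYP/def2-SVP lies 7.3 kcal/mol from the one at B3LYP-D3(BJ)/def2-SVP; the median added brings it to 5.3 kcal/mol, 0.4 kcal/mol away: within the allowance. This step is itself among the 138 steps counted.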